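The structure under discussion is this one: `COc1c[cH:1][c:6]([NH:2][C:7](=[O:5])[C@H:9]2[N:4]=C(Nc3nc4ccccc4s3)NC(=O)[CH2:8]2)cc1OC`. Read from the left, two methoxy groups sit on neighbouring carbons of a benzene ring, and C6 of that ring carries N2, which bears H2 and joins the carbonyl carbon C7. Beyond C7 lies C9, a stereocentre in a six-membered ring that also holds N4, C8 and a second carbonyl, and the ring carbon double-bonded to N4 carries an amino link to a benzothiazole. The moving part is the bond C7-N2. What happens here is a rotation around the bond from carbon to nitrogen of an N-aryl amide. The side of O5 is held by H2 in the form it leaves and by C6 in the form it reaches. The source of the coordinates and energies is OrbMol v2, which is a neural network potential.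

The forecaster read the starting form as the less favoured cis arrangement, with the aryl ring turned away from O5 and crowding C9 and its ring, and judged the change to the usual trans amide a downhill one. The forecast counted further gains at the end: relieved crowding, a favourable contact between the hydrogen on C1 and O5, and a weak contact between H2 and N4. Together these suggested a drop somewhat beyond that of a simple amide. The barrier was traced to the loss of conjugation between the nitrogen lone pair and the carbonyl. The aryl ring was taken to weaken that conjugation by competing for the lone pair, although the methoxy groups made it a poorer competitor and the electron-withdrawing ring on C9 made the carbonyl slightly more demanding. The climb from the start was then reckoned as the climb from the stable trans form minus the energy gap between the two forms. At the transition state the forecaster pictured the nitrogen pyramidalising and the partial double bond going, with C7-N2 stretching towards a single bond between a carbonyl carbon and an amine nitrogen.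

The measure is gas-phase electronic energy, from the starting minimum, save where noted. The calculation shows a climb of 14.3 kcal/mol in electronic energy to the saddle point and a barrier of 14.0 kcal/mol in free energy at 298 K, low modes treated after Grimme. The barrier belongs to one initial conformer. For the barrier in electronic energy the guess came to 13.0 kcal/mol, 1.3 kcal/mol too low. The same saddle point also stands as a barrier of 18.0 kcal/mol in electronic energy for the way back. Counted from the start, the final form is 3.7 kcal/mol lower in electronic energy. In free energy at 298 K the end lies at -3.7 kcal/mol against the start. The guess of -5.0 kcal/mol for end minus start in electronic energy was 1.3 kcal/mol too low. The potential approximates ωB97M-V with def2-TZVPD.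

C7-N2 reads 1.44 Å at the transition state, against 1.36 Å in the form it leaves and 1.35 Å in the form it reaches. For the axis at the saddle point the forecast came to 1.43 Å, 0.01 Å too short. At the saddle point C7-O5 measures 1.20 Å; it is 1.22 Å in the form it leaves and 1.22 Å in the form it reaches. The torsion angle O5-C7-N2-H2 runs from about 0° in the form it leaves to 117° in the transition state and to about 180° in the form it reaches. The torsion O5-C7-N2-C6 reads -121° in the transition state, against about -175° in the form it leaves and about 0° in the form it reaches. At the saddle point both groups on N2 lean away from O5, one on each face of the carbonyl plane. In the form it leaves the angle sum at N2 is 360°, at the transition state about 330°, in the form it reaches 360°. At the saddle point the contact H2···N4 measures 2.5 Å; it is 4.0 Å in the form it leaves and 2.0 Å in the form it reaches. A turn about C6-N2 comes with the motion, and the departure from flat about C6-N2 moves from about 70° in the form it leaves to about 60° at the saddle and to about 0° in the form it reaches. The group joined through C7-C9 turns as well, and the dihedral angle N2-C7-C9-C8 goes from about -150° through 174° at the saddle to about 130°. Just one of the two paths over the top was followed.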